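`C/[N+:3]([CH2-:7])=[CH:8]/C.Cl[C:1]#[CH:9]>>C[N:3]1[CH2:7][C:1](Cl)=[CH:9][C@H:8]1C`

`C/[N+:3]([CH2-:7])=[CH:8]/C.C1CC1[C:1]#[CH:9]>>C[N:3]1[CH2:7][C:1](C2CC2)=[CH:9][C@H:8]1C`

One class holds both reactions shown: taken from left to right as drawn, either one is a 1,3-dipolar cycloaddition of an azomethine ylide to an alkyne.

One thing separates these two drawings: the chloro member has a chlorine atom on C1 where the cyclopropyl member has a cyclopropyl ring. In both members the left-hand side holds two molecules. One is the ylide, identical in each: C7 is a methylene end with a formal minus charge, bonded to N3, which has a formal plus charge and a methyl group and is double-bonded to C8, and C8 bears a methyl group of its own. The other is the terminal alkyne, with C1 triple-bonded to C9 and a hydrogen on C9. The right-hand side is one molecule, a five-membered ring of N3, C7, C1, C9 and C8, with both formal charges gone. Two new bonds stand there, C8-C9 and C7-C1. No bond is lost outright: C8-N3 drops to a single bond, and C9-C1, triple on the left, is drawn double on the right. The changed group sits directly on C1, an atom whose bonds change, on both sides: on an alkyne carbon on the left, on a ring carbon of the double bond on the right. The cyclopropyl member joins through one carbon of its three-membered ring.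

What is compared throughout is the electronic reaction energy in the gas phase; for both members the reaction energy is taken between the separate, relaxed molecules of the two sides, right-hand side less left-hand side; the same structures, those optimised at B3LYP-D3(BJ)/def2-SVP, are used at both levels; reaction energies are ranked with their signs, the more negative being the lower, and not ranked at 1.0 kcal/mol or less apart.

At B3LYP-D3(BJ)/def2-SVP, -91.4 kcal/mol is computed as the reaction energy of the chloro member, -83.0 kcal/mol as that of the cyclopropyl member; the difference comes to 8.4 kcal/mol, and the lower value belongs to the chloro member.

At ωB97M-V/def2-TZVP the chloro member shows a reaction energy of -93.3 kcal/mol, the cyclopropyl member one of -84.7 kcal/mol: a difference of 8.6 kcal/mol, and the chloro member lies lower.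

Subtracting the chloro member's reaction energy from the cyclopropyl member's gives the energy of a formal exchange: the cyclopropyl member's reaction forwards, the chloro member's backwards.

From B3LYP-D3(BJ)/def2-SVP to ωB97M-V/def2-TZVP, -1.9 kcal/mol is the shift of the chloro member's reaction energy and -1.7 kcal/mol that of the cyclopropyl member's; the difference was +8.4 kcal/mol and becomes +8.6 kcal/mol: a change of 0.2 kcal/mol.

For this class the count runs over 545 pairs, which draw on 374 reactions: signs aside, the median is 3.6 kcal/mol for a reaction energy's shift and 0.8 kcal/mol for a difference's change, and 1.9 kcal/mol bounds the change in eight pairs out of ten; a lower member can be named at B3LYP-D3(BJ)/def2-SVP in 468 pairs: at ωB97M-V/def2-TZVP the same member is lower in 447, the other in none, and the call is too close in 21; this pair is part of that count.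

Given a further pair from this class, take the difference at ωB97M-V/def2-TZVP to be its value at B3LYP-D3(BJ)/def2-SVP: within 1.9 kcal/mol of that value eight times out of ten; in 447 of the 468 ranked pairs the lower member stays the same; the 0.8 kcal/mol of a difference compares with 3.6 kcal/mol for a reaction energy on its own: at least double; what is measured is the change of level, not the error of either level.

This pair: a change of 0.2 kcal/mol in the difference, within the 1.9 kcal/mol that covers eight pairs in ten; and the chloro member keeps the lower reaction energy from B3LYP-D3(BJ)/def2-SVP to ωB97M-V/def2-TZVP.

How often such an estimate holds was counted on some computed cases of the class; for further cases it may hold less often.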